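I start with the bonds in `COc1cccc(/[CH:3]=[CH:1]/[CH2:8][SiH2:4]C)c1>>COc1cccc([C@H:3]([CH:1]=[CH2:8])[SiH2:4]C)c1`. Si4-C3 forms. Si4-C8 breaks. I commit to that pair and read on. C8-C1 rises to a double bond. C1-C3 drops to a single bond. So the silicon leaves the methylene end C8 and lands on C3, the carbon that carries the ring with its methoxy group. The silicon keeps its methyl group and its two hydrogens through all of this. C3 ends up bearing the ring, a hydrogen, the silicon and the new vinyl group.

The step drawn here, read from left to right, is a 1,3-silyl shift of an allylsilane.

I write down what is open. How high is the saddle point? How far does that number move as I change the kind of energy? From which minimum do I count it? Where does the step end?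

Height comes next, and I fix my convention now. Energies are given in electronic energy at ωB97M-V/def2-TZVP//B3LYP-D3(BJ)/def2-SVP in the gas phase, unless something else is named, and a barrier is counted from the reactant at its lowest located minimum.

I begin with the bare electronic energy, where the calculation finds a barrier of 46.8 kcal/mol in electronic energy above the reactant at its lowest located minimum at ωB97M-V/def2-TZVP//B3LYP-D3(BJ)/def2-SVP in the gas phase. Now I bring in the zero-point term, and I note a barrier of 45.6 kcal/mol in electronic energy with zero-point energy above the reactant at its lowest located minimum at ωB97M-V/def2-TZVP//B3LYP-D3(BJ)/def2-SVP in the gas phase. Enthalpy is my next stop, with a barrier of 45.1 kcal/mol in enthalpy above the reactant at its lowest located minimum at ωB97M-V/def2-TZVP//B3LYP-D3(BJ)/def2-SVP in the gas phase. Free energy comes after that, and here I write a barrier of 47.3 kcal/mol in free energy (harmonic, 1 atm) above the reactant at its lowest located minimum at ωB97M-V/def2-TZVP//B3LYP-D3(BJ)/def2-SVP in the gas phase. Going from electronic energy to free energy (harmonic, 1 atm) at B3LYP-D3(BJ)/def2-SVP in the gas phase moves the barrier, counted from the reactant at its lowest located minimum, by 0.5 kcal/mol, which counts as about the same. Then I turn to the low modes, and I get a barrier of 46.5 kcal/mol in free energy (low modes after Grimme, 1 atm) above the reactant at its lowest located minimum at ωB97M-V/def2-TZVP//B3LYP-D3(BJ)/def2-SVP in the gas phase.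

One convention remains. The standard state of a free energy for a dissolved species is the reference concentration to which that free energy is referred. On the molar reference I have a barrier of 47.3 kcal/mol in free energy (harmonic, 1 M) above the reactant at its lowest located minimum at ωB97M-V/def2-TZVP//B3LYP-D3(BJ)/def2-SVP in the gas phase. For the low-mode treatment I note a barrier of 46.5 kcal/mol in free energy (low modes after Grimme, 1 M) above the reactant at its lowest located minimum at ωB97M-V/def2-TZVP//B3LYP-D3(BJ)/def2-SVP in the gas phase.

Now the starting point. This is one molecule, so there are no partners to separate. The reactant end of the path is still a minimum of its own. Back in electronic energy, I count from that minimum and get a barrier of 46.0 kcal/mol in electronic energy above the minimum at the reactant end of the path at ωB97M-V/def2-TZVP//B3LYP-D3(BJ)/def2-SVP in the gas phase.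

Last, where does the step lead? I note a reaction energy in electronic energy between the minima at the two ends of the path at B3LYP-D3(BJ)/def2-SVP in the gas phase that comes to 5.2 kcal/mol. The step closes with a reaction energy in electronic energy between the minima at the two ends of the path at ωB97M-V/def2-TZVP//B3LYP-D3(BJ)/def2-SVP in the gas phase that comes to 3.6 kcal/mol.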